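Both members share one skeleton, and the reaction of the methyl member is `C[N:5](N)[C:1](=[O:7])[CH:4]=[CH2:8]>>C[N:5](N)[CH2:8][CH:4]=[C:1]=[O:7]`. An acryloyl unit, C8, C4, C1 and the oxygen O7, hangs on N5. N5 also bears an amino group and one further group, which is the position that varies. That group is methyl in `C=CC(=O)N(C)N` and a second amino group in `C=CC(=O)N(N)N`. The changed group sits directly on an atom that takes part in both bond changes.

What has to happen? N5-C1 breaks and N5-C8 forms. The nitrogen passes from the carbonyl carbon to the end of the alkene, and the product is drawn as a ketene. N5, C1, C4 and C8 make up a ring of four atoms at the transition state.

What would one expect of the swap? The forecaster reasoned that a second amino group would make N5 a poorer donor into the carbonyl group. It reasoned that the amide of the amino member should therefore start out less stabilised, with its bond to the carbonyl carbon already weakened. The forecaster thought that a neighbouring nitrogen would be somewhat unfavourable for the positive character building on N5, but it expected the raised starting point to outweigh that penalty. The amino member should then have the easier climb.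

How high are the two climbs? For the energies, barriers are counted from the minimum at the reactant end of the path; unless something else is named they are given in electronic energy, in the gas phase, at ωB97M-V/def2-TZVP//B3LYP-D3(BJ)/def2-SVP. On the barriers, the blind forecast that the amino member would have the lower barrier does not hold: the barrier in electronic energy above the minimum at the reactant end of the path at ωB97M-V/def2-TZVP//B3LYP-D3(BJ)/def2-SVP in the gas phase for the methyl member, 54.7 kcal/mol, and that for the amino member, 55.6 kcal/mol, are about the same. The calculation finds that the barrier in electronic energy above the minimum at the reactant end of the path at ωB97M-V/def2-TZVP//B3LYP-D3(BJ)/def2-SVP in the gas phase of the amino member and that of the methyl member lie 0.9 kcal/mol apart, which counts as about the same.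

What does the nitrogen look like on its way across? In the methyl member, the calculation gives that N5-C1 at the transition state of the methyl member, 1.56 Å, is shorter than N5-C8, 1.96 Å. In the amino member, N5-C1 at the transition state of the amino member, 1.56 Å, is shorter than N5-C8, 1.97 Å. Set side by side, the two members are about the same in the N5-C8 distance, the N5-C1 distance and the charge on C1, all at the transition state. As to the place on the path, the transition state is central in both members.

What charge sits on the atoms nearest the changed group? Here charges are IAO charges and bond orders are Wiberg bond orders in the IAO basis, at B3LYP-D3(BJ)/def2-SVP. On the migrating nitrogen itself, the calculation gives that the charge on N5 at the transition state of the methyl member, -0.02 e, is more negative than that at the transition state of the amino member, 0.04 e. On the carbon that receives it, the charge on C8 at the transition state of the methyl member, -0.12 e, is more negative than that at the transition state of the amino member, -0.09 e.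

Where does the step end? According to the calculation, the reaction energy in electronic energy between the minima at the two ends of the path at ωB97M-V/def2-TZVP//B3LYP-D3(BJ)/def2-SVP in the gas phase for the methyl member, 21.2 kcal/mol, is higher than that for the amino member, 16.8 kcal/mol.

What do the geometries' own energies say? The calculation gives a barrier for the methyl member of 53.4 kcal/mol in electronic energy above the minimum at the reactant end of the path at B3LYP-D3(BJ)/def2-SVP in the gas phase. It gives a barrier for the amino member of 56.1 kcal/mol in electronic energy above the minimum at the reactant end of the path at B3LYP-D3(BJ)/def2-SVP in the gas phase.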